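As drawn in `FC(F)(F)[C:6](=[CH2:2])[N-:8][N+:1]#[C:3]c1ccccc1>>FC(F)(F)[C:6]1=[N:8][N:1]=[C:3](c2ccccc2)[CH2:2]1`, the groups beside the reacting atoms are a trifluoromethyl group on C6 and a phenyl group on C3. C6 is the inner carbon of a vinyl unit, joined by a double bond to C2, a methylene end that bears two hydrogens and no further group. C3 is joined by a triple bond to N1. N8 links C6 to N1, and the reactant is an open chain of five atoms running from C2 through C6, N8 and N1 to C3. This chain carries a pair of formal charges: negative on N8, positive on N1. The reaction joins the two ends of the chain, and the new bond C3-C2 forms. In the same step C6-C2 drops to a single bond, N8-C6 rises to a double bond, and C3-N1 goes from the triple bond of the reactant to a double bond. The formal charges on N8 and N1 are gone. The product is a five-membered ring with two adjacent nitrogen atoms. In it, C2 is a methylene link between C3 and C6. This reaction's class has a card (the numbers of one class's reactions, counted together), which rests on 34 reactions of our own computing; each is, as drawn, a 1,5-electrocyclisation of an N-vinyl nitrile imine; these reactions all start from an N-vinyl nitrile imine with phenyl on the nitrile carbon and a group on the vinyl carbon that bears nitrogen. The level is ωB97M-V/def2-TZVP//B3LYP-D3(BJ)/def2-SVP in the gas phase, the energies are electronic, and a barrier counts from the minimum at the reactant end of the path. With 13.3 kcal/mol as their median, eight of ten of the card's barriers fall between 11.8 kcal/mol and 14.4 kcal/mol. Tried on its own members, each left out in turn, the median of the others misses the calculated barrier by 0.8 kcal/mol on the mean; 91% of these estimates lie within two kcal/mol. The estimate for this reaction is 13.3 kcal/mol: the median of the members beside it. Computed for this reaction itself, the barrier is 15.6 kcal/mol. This barrier lies over the upper end of the span in which eight of ten of the card's barriers lie. The estimate is 2.3 kcal/mol too low; this miss is larger than the card's mean error, 0.8 kcal/mol. At the saddle point, C3-C2 spans 2.39 Å to 2.45 Å over the card's middle eight tenths, is estimated at 2.42 Å and calculated at 2.38 Å.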